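Let us put the two ethers side by side on the board and take them slowly: the phenyl member `[CH2:2]=[C:5](C)[O:4][CH2:9]/[CH:3]=[CH:6]/c1ccccc1` and the chloro member `[CH2:2]=[C:5](C)[O:4][CH2:9]/[CH:3]=[CH:6]/Cl`. We read the chain from its methylene end. C2 is double-bonded to C5, and C5 carries a methyl group and O4. O4 is joined to C9, C9 to C3, and C3 is double-bonded to C6. For the phenyl member we write the step as `C[C:5](=[CH2:2])[O:4][CH2:9]/[CH:3]=[CH:6]/c1ccccc1>>C[C:5]([CH2:2][C@@H:6](c1ccccc1)[CH:3]=[CH2:9])=[O:4]`. C2-C6 forms and O4-C9 breaks. C5-O4 rises to a double bond and C2-C5 drops to a single bond. C9-C3 rises to a double bond and C3-C6 drops to a single bond. The reacting atoms make a ring of six atoms, a boat in both members. The one change sits on C6, an atom that gains a bond: a phenyl ring in one member, a chlorine in the other.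

What would one expect from the structures alone? The forecaster pictured a polarized transition state, with partial negative charge on the oxygen-bearing fragment and partial positive character on the allyl fragment. It reasoned that a phenyl ring on C6 would spread that charge by conjugation. It expected the reactant to give up its own conjugation at C6, and it judged that this would cancel part of the gain at the transition state. The forecaster argued that a chloro group would do little for the positive character and might slightly destabilize it. It concluded that the phenyl member would have the lower barrier, and it guessed a size for the gap.

Unless something else is named, an energy here is an electronic energy at ωB97M-V/def2-TZVP on geometries from B3LYP-D3(BJ)/def2-SVP in the gas phase, and a barrier is counted from the reactant at its lowest located minimum. On the direction, the blind forecast that the phenyl member would have the lower barrier holds: the barrier in electronic energy above the reactant at its lowest located minimum at ωB97M-V/def2-TZVP//B3LYP-D3(BJ)/def2-SVP in the gas phase for the chloro member, 36.9 kcal/mol, is higher than that for the phenyl member, 35.2 kcal/mol. In the calculation, the barrier in electronic energy above the reactant at its lowest located minimum at ωB97M-V/def2-TZVP//B3LYP-D3(BJ)/def2-SVP in the gas phase of the phenyl member lies 1.7 kcal/mol below that of the chloro member. The blind forecast of 2.0 kcal/mol for the gap by which the phenyl member would lie below the other, both barriers taken in electronic energy above the reactant at its lowest located minimum at ωB97M-V/def2-TZVP//B3LYP-D3(BJ)/def2-SVP in the gas phase, came out 0.3 kcal/mol too large, which counts as a hit. Beside these we set a second pair of barriers: the barrier in electronic energy above the reactant at its lowest located minimum at B3LYP-D3(BJ)/def2-SVP in the gas phase for the phenyl member, 28.4 kcal/mol, is lower than that for the chloro member, 30.7 kcal/mol.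

Now we go to the two saddle points, one member beside the other. The group stands on C6. The next bond to ask about is C2-C6. C2-C6 at the transition state of the phenyl member, 2.45 Å, is longer than that bond at the transition state of the chloro member, 2.38 Å. The other bond on our list is O4-C9. O4-C9 at the transition state of the chloro member, 1.96 Å, is shorter than that bond at the transition state of the phenyl member, 2.02 Å.

Lengths are one measure, and we want a second. Bond orders are Wiberg bond orders in the IAO basis, at B3LYP-D3(BJ)/def2-SVP. How far have the two bonds come? The mean share of their change in bond order that the two forming and breaking bonds have made at the transition state of the chloro member, 44%, and that at the transition state of the phenyl member, 45%, are about the same. Now we look inside each member in turn. At the transition state of the phenyl member, O4-C9 is further along than C2-C6, and at the transition state of the chloro member, O4-C9 is further along than C2-C6. How evenly do they change? The synchronicity at the transition state of the phenyl member, 0.62, is smaller than that at the transition state of the chloro member, 0.69. And where on the path do these saddle points stand? The transition state is central in both members.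

Where does the step end? The reaction energy in electronic energy between the separate, relaxed molecules of the two sides at ωB97M-V/def2-TZVP//B3LYP-D3(BJ)/def2-SVP in the gas phase for the chloro member, -20.1 kcal/mol, is lower than that for the phenyl member, -17.5 kcal/mol.

Does the C2-C6 distance at the transition state go along with the barrier in this pair?

In this pair the lower barrier in electronic energy above the reactant at its lowest located minimum at ωB97M-V/def2-TZVP//B3LYP-D3(BJ)/def2-SVP in the gas phase goes with the longer C2-C6 distance at the transition state.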